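The reacting atoms sit at the primary alcohol end of a three-carbon chain, right next to a secondary alcohol carbon, as drawn here: `COC[C@@H](O)[CH2:7][OH:9]>>COC[C@@H](O)[CH:7]=[O:9].[H][H]`. A hydrogen-hydrogen bond forms, a carbon-hydrogen bond breaks, a hydrogen-oxygen bond breaks and a carbon-oxygen single bond becomes a double bond: this step and the other members of its class, steps that start from one molecule, taken from two public data sets and computed anew, share this pattern of bonds. In the steps of one class the same bonds change and the same ones share an atom; the members have at most 9 non-hydrogen atoms. The starting material is one small molecule, a glycerol chain capped at its far end as a methyl ether. C7 is the methylene carbon at the open end: it holds two hydrogens, one of them named H7, and the oxygen O9, which holds H9 as its hydroxyl hydrogen. The carbon bonded to C7 is a stereocentre, and it bears a hydroxyl group, one hydrogen and a methoxymethyl arm. The two hydrogens that leave sit on neighbouring atoms, C7 and O9, a carbon and the oxygen bonded to it. The C7-H7 bond breaks and the O9-H9 bond breaks in the same step, and the new bond H7-H9 makes a molecule of hydrogen, the second product. C7-O9 rises to a double bond. At the saddle point C7, H7, H9 and O9 form a ring of four atoms. What is new in the organic product is an aldehyde group: C7 now bears one hydrogen and a doubly bonded O9. Electronic energies in the gas phase, barriers from the minimum at the reactant end of the path; both levels on geometries from B3LYP-D3(BJ)/def2-SVP. 88.9 kcal/mol at B3LYP-D3(BJ)/def2-SVP, 91.8 kcal/mol at ωB97M-V/def2-TZVP: this step's barrier moves by +2.9 kcal/mol between the two. Eight of ten of the 106 steps of its class computed alike show a move between +1.9 kcal/mol and +5.4 kcal/mol, with a median of +2.6 kcal/mol: this step lies inside that span. Here the allowance outweighs the class's median move, +2.6 kcal/mol; the barrier at ωB97M-V/def2-TZVP of a next step computed alike is estimated by its barrier at B3LYP-D3(BJ)/def2-SVP with the class's median added, give or take 2.8 kcal/mol: of the steps counted, eight of ten or more bear that out. Two distances for this step: 2.9 kcal/mol between its barriers at B3LYP-D3(BJ)/def2-SVP and at ωB97M-V/def2-TZVP as they stand, 0.3 kcal/mol once the median is added (91.5 kcal/mol): the latter is within the allowance. This step is one of the 106 steps counted.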